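Two new bonds have to be made in `COc1ccc([N:5]=[N+:2]=[N-:1])cc1.C[C:8]1=[CH:6]C1>>COc1ccc([N:5]2[N:2]=[N:1][C@:8]3(C)C[C@H:6]23)cc1`: N5-C6 and N1-C8. The step drawn here, read from left to right, is a 1,3-dipolar cycloaddition of an azide to an alkene. The azide is para-methoxyphenyl azide, an aryl ring with a methoxy group para to the nitrogen chain N5, N2, N1. N5 is the nitrogen bonded to the ring; N2, the central nitrogen, carries a formal positive charge, and N1, the terminal nitrogen, a formal negative charge. The alkene is methylcyclopropene, a three-membered carbon ring whose double bond is C6-C8. C8 bears the methyl group, and C6 bears a hydrogen. On the product side the two molecules have become one. The new bond N5-C6 joins the aryl-bearing nitrogen to the hydrogen-bearing carbon, and the new bond N1-C8 joins the terminal nitrogen to the methyl-bearing carbon. A five-membered ring of three nitrogens and two carbons results, and it shares the C6-C8 edge with the three-membered ring, giving a fused bicycle. N5-N2 drops to a single bond, and C6-C8 drops to a single bond. Neither of them breaks: no bond drawn on the reactant side is lost. The formal charges on N2 and N1 are gone, and the product is drawn neutral at every atom. C6 and C8 are both drawn as stereocentres in the product, each with its configuration specified. The class is one in which two molecules become one; everything here is at B3LYP-D3(BJ)/def2-SVP in the gas phase, the geometries and harmonic frequencies too; the two reaction energies told here are taken between the separate, relaxed molecules of the two sides, as the product side's energy less the reactant side's; 298.15 K, every species an ideal gas at 1 atm. A correction of +18.1 kcal/mol leads from this step's reaction energy of -52.0 kcal/mol in electronic energy to -33.9 kcal/mol in free energy. By itself the entropy term is +15.0 kcal/mol: of two molecules' translation and rotation only one molecule's is left in the product; zero-point energy and thermal enthalpy make up the other +3.1 kcal/mol of the correction. Over all 22,021 computed steps in which two molecules become one, whatever their class, none larger than 28 non-hydrogen atoms, the median of the corrections is +18.1 kcal/mol and four in five fall between +16.1 kcal/mol and +19.7 kcal/mol; for a similar step of a class not counted here: add 18.1 kcal/mol to its electronic reaction energy; margin 2.0 kcal/mol. The margin is too narrow for some kinds of joining, though, whose correction is only about 15 kcal/mol. Within the class, over 636 counted steps, the correction has its median at +17.5 kcal/mol; +16.6 kcal/mol to +18.5 kcal/mol holds four of five; this step lies inside that range. The reaction energy in free energy of a further step of this class is estimated by its electronic reaction energy plus 17.5 kcal/mol, the margin being 1.0 kcal/mol, as far as that range reaches from the median; the margins told here describe the correction's spread, not the reaction energy's accuracy. For this step the coarser estimate, -33.9 kcal/mol, meets the computed value to the tenth. By the class's rule the estimate is -52.0 kcal/mol plus 17.5 kcal/mol, or -34.5 kcal/mol: a gap of 0.6 kcal/mol to the computed -33.9 kcal/mol, inside that rule's margin of 1.0 kcal/mol; the nearer estimate is the coarser one.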